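`COC(=O)[N-:2][N+:1](C)=[CH2:4].C[CH:5]=[CH2:7]>>COC(=O)[N:2]1[N:1](C)[CH2:4][C@@H:5](C)[CH2:7]1`

`COC(=O)[N-:2][N+:1](C)=[CH2:4].N#CC[CH:5]=[CH2:7]>>COC(=O)[N:2]1[N:1](C)[CH2:4][C@@H:5](CC#N)[CH2:7]1`

Taken from left to right as drawn, the one reaction is a 1,3-dipolar cycloaddition of an azomethine imine to an alkene and so is the other.

The methyl member and the cyanomethyl member start from the same azomethine imine, a chain of three atoms: the methylene end C4, the positively charged N1 and the negatively charged N2, which carries a methoxycarbonyl group. Its partner on the left-hand side of each reaction is a terminal alkene with the double bond C5-C7, and C7 is the alkene's methylene end. The right-hand side of each reaction is one neutral molecule, a five-membered ring running N1, C4, C5, C7, N2 and back to N1. The right-hand side has two bonds that the left-hand side lacks: C4-C5 and N2-C7. C4-N1 drops to a single bond, C5-C7 drops to a single bond, and the formal charges on N1 and N2 are gone. The one group that is changed is the substituent on C5: a methyl group in the methyl member and a cyanomethyl group in the cyanomethyl member, where a methylene separates the cyano group from C5. On the left-hand side this group sits directly on the alkene carbon C5. On the right-hand side it sits on that same atom, the ring carbon between C4 and C7.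

Only the kind of energy changes; level and medium stay B3LYP-D3(BJ)/def2-SVP and the gas phase; both reaction energies are defined alike: the difference between the separate, relaxed molecules of the two sides, with the left-hand side subtracted; lower means further towards the negative; at 1.0 kcal/mol or less apart, two reaction energies are too close to call; the four numbers rest on the structures optimised at B3LYP-D3(BJ)/def2-SVP, on which the harmonic frequencies are computed at the same level; free energy is meant at 298.15 K, with each molecule as an ideal gas at 1 atm; both reactions join two molecules into one; the entropy lost with the free motion of two molecules enters only the free energy, with a plus sign.

The reaction energies in electronic energy are -49.7 kcal/mol (the methyl member) and -50.7 kcal/mol (the cyanomethyl member); with a difference of 1.0 kcal/mol no lower member is named.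

In free energy, -31.3 kcal/mol is computed as the reaction energy of the methyl member, -32.7 kcal/mol as that of the cyanomethyl member: a difference of 1.4 kcal/mol, and the cyanomethyl member lies lower.

The difference, the cyanomethyl member's reaction energy less the methyl member's, is what a formal exchange would cost or give: the cyanomethyl member's reaction forwards together with the methyl member's backwards.

From electronic energy to free energy, +18.4 kcal/mol is the shift of the methyl member's reaction energy and +18.0 kcal/mol that of the cyanomethyl member's; with its sign, the difference is -1.0 kcal/mol before and -1.4 kcal/mol after the change, 0.4 kcal/mol apart.

For 113 pairs from 146 reactions of the class, a pair's difference changes by a median of 0.6 kcal/mol, against 18.5 kcal/mol for a reaction energy alone, both as sizes; in eight pairs out of ten the change is 1.0 kcal/mol or less; a lower member can be named in electronic energy in 82 pairs: in free energy the same member is lower in 72, the other in none, and the call is too close in 10; this pair was itself counted.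

If the pair is a new one of this class, estimate the difference in free energy by the one in electronic energy; eight times out of ten the two lie within 1.0 kcal/mol; the ranking is kept in 72 of 82 ranked pairs; one reaction energy alone shifts by 18.5 kcal/mol in the median, at least double the 0.6 kcal/mol of a difference; the 1.0 kcal/mol reflects how the differences scatter, not how accurate the harmonic treatment is.

This pair's own difference changes by 0.4 kcal/mol between the two settings, within the rule's 1.0 kcal/mol; in electronic energy no lower member can be named, while in free energy the cyanomethyl member lies lower.

How often such an estimate holds was counted on some computed cases of the class; for further cases it may hold less often.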